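I start with what is drawn. Ethanol, `CCO`, meets the ketone `CC(C)(C)C(=O)C(F)(F)F`, and the step reads `C[CH2:8][OH:9].CC(C)(C)[C:3](C(F)(F)F)=[O:4]>>C[CH:8]=[O:9].CC(C)(C)[C@@H:3](C(F)(F)F)[OH:4]`. I read the atoms one by one. C8 carries a methyl group, O9 and H8. O9 carries H9. C3 is the carbonyl carbon, double-bonded to O4, with a trifluoromethyl group on one side and a tert-butyl group on the other. The second ketone is `[O:4]=[C:3](C1OCCO1)C(F)(F)F`. Its C3 has the same trifluoromethyl group, and a 1,3-dioxolan-2-yl group stands where the tert-butyl group stood. The ethanol partner stays the same. That is the one change, and it sits directly on C3, a reacting atom.

Now the bonds. H8-C3 forms and H9-O4 forms. H8-C8 breaks and O9-H9 breaks. So H8 travels from C8 to C3, and H9 travels from O9 to O4. C8-O9 rises to a double bond, and C3-O4 drops to a single bond.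

The forecaster reasoned that the three methyl groups of the tert-butyl group would donate electron density and make C3 less electrophilic. It expected that group to stand in the way of the arriving hydride as well. The forecaster argued that the two oxygens of the 1,3-dioxolan-2-yl group would pull electron density away and make C3 more electrophilic. It reasoned that this ketone would be destabilized relative to the alcohol product, which would help the barrier counted from the separated molecules. The forecaster concluded that the 1,3-dioxolan-2-yl member should have the lower barrier, and it guessed a size for the gap.

The level is ωB97M-V/def2-TZVP//B3LYP-D3(BJ)/def2-SVP in the gas phase, the energies are given in electronic energy and a barrier is counted from the separated molecules, unless something else is named. The blind forecast that the 1,3-dioxolan-2-yl member would have the lower barrier holds: the barrier in electronic energy above the separated molecules at ωB97M-V/def2-TZVP//B3LYP-D3(BJ)/def2-SVP in the gas phase for the 1,3-dioxolan-2-yl member, 20.1 kcal/mol, is lower than that for the tert-butyl member, 24.9 kcal/mol. On the size of the gap, the blind forecast of 3.0 kcal/mol for the gap by which the 1,3-dioxolan-2-yl member would lie below the other, both barriers taken in electronic energy above the separated molecules at ωB97M-V/def2-TZVP//B3LYP-D3(BJ)/def2-SVP in the gas phase, came out 1.8 kcal/mol too small, which counts as a hit. Member against member, the barrier in electronic energy above the separated molecules at ωB97M-V/def2-TZVP//B3LYP-D3(BJ)/def2-SVP in the gas phase of the tert-butyl member lies 4.8 kcal/mol above that of the 1,3-dioxolan-2-yl member.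

I turn to the transition states. The bond orders are of Wiberg's kind, in the IAO basis, at B3LYP-D3(BJ)/def2-SVP. The change sits on C3. The bond to ask about next is H8-C3, and I take all four lengths with it. The tert-butyl member shows lengths of 1.34 Å for H8-C3 and 1.26 Å for H9-O4 and 1.37 Å for H8-C8 and 1.14 Å for O9-H9 at the transition state of the tert-butyl member. The 1,3-dioxolan-2-yl member shows lengths of 1.32 Å for H8-C3 and 1.30 Å for H9-O4 and 1.36 Å for H8-C8 and 1.11 Å for O9-H9 at the transition state of the 1,3-dioxolan-2-yl member. The two members are about the same in the H8-C3 distance, the H8-C8 distance, the O9-H9 distance, the mean share of their change in bond order that the four forming and breaking bonds have made and the synchronicity, all at the transition state.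

That leaves H9-O4, the bond at the oxygen on C3. Here the two members part: H9-O4 at the transition state of the 1,3-dioxolan-2-yl member, 1.30 Å, is longer than that bond at the transition state of the tert-butyl member, 1.26 Å.

Now each moving hydrogen, member by member. At the transition state of the tert-butyl member, H8-C8 and H8-C3 are about equally far along, and at the transition state of the tert-butyl member, H9-O4 and O9-H9 are about equally far along. At the transition state of the 1,3-dioxolan-2-yl member, H8-C8 and H8-C3 are about equally far along, and at the transition state of the 1,3-dioxolan-2-yl member, H9-O4 and O9-H9 are about equally far along. I place the saddle point on the path next: the transition state is central in both members.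

Where does the step end? I go to the products, the aldehyde and the carbinol: the reaction energy in electronic energy between the separate, relaxed molecules of the two sides at ωB97M-V/def2-TZVP//B3LYP-D3(BJ)/def2-SVP in the gas phase for the 1,3-dioxolan-2-yl member, -12.3 kcal/mol, is lower than that for the tert-butyl member, -5.5 kcal/mol.

One check remains, on the barriers again: the barrier in electronic energy above the separated molecules at B3LYP-D3(BJ)/def2-SVP in the gas phase for the 1,3-dioxolan-2-yl member, 10.0 kcal/mol, is lower than that for the tert-butyl member, 15.3 kcal/mol.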